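`N#CC[C:1]#[N+:8][S-:4].C[C:7](C)=[CH:6]C=O>>C[C:7]1(C)[C:1](CC#N)=[N:8][S:4][C@H:6]1C=O`

`N#CC[C:1]#[N+:8][S-:4].CC[CH:6]=[C:7](C)C>>CC[C@H:6]1[S:4][N:8]=[C:1](CC#N)[C:7]1(C)C`

Each of the two reactions drawn here, read from left to right, is a 1,3-dipolar cycloaddition of a nitrile sulfide to an alkene.

One group separates the two structures: C6 of the alkene bears a formyl group in the formyl member and an ethyl group in the ethyl member. The nitrile sulfide is the same molecule in both, a chain of C1, N8 and S4 with a triple bond between C1 and N8, a formal positive charge on N8, a formal negative charge on S4 and a cyanomethyl group on C1. In each alkene, C7 carries two methyl groups and is double-bonded to C6, which carries one hydrogen besides the varied group. In both members two bonds form, C1-C7 and S4-C6, and no bond breaks as drawn. C7-C6 drops to a single bond, and C1-N8 is drawn as a double bond in the products. The varied group stands directly on C6, an atom that gains a bond. Each product is a five-membered ring holding one sulfur and one nitrogen atom, bonded to each other. The ring runs S4, N8, C1, C7, C6, with the cyanomethyl group on C1, the two methyl groups on C7, and the formyl or ethyl group on C6, drawn as a stereocentre.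

No lower barrier is named where the two lie within 1.0 kcal/mol; the kind of energy and the level stay the same throughout: electronic energy, at B3LYP-D3(BJ)/def2-SVP; either member's barrier starts from the separated molecules; each structure is the one optimised in the gas phase, and the solvent model is laid on it by a single point.

In the gas phase the calculation gives 2.6 kcal/mol for the formyl member and 3.8 kcal/mol for the ethyl member; between the two lies a gap of 1.2 kcal/mol, the formyl member being the lower.

The formyl member's barrier stands at 6.8 kcal/mol and the ethyl member's at 6.7 kcal/mol in a conductor-like polarizable continuum model of acetonitrile, a gap of 0.1 kcal/mol: too close to call.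

The barriers move by +4.2 kcal/mol for the formyl member and by +2.9 kcal/mol for the ethyl member between the gas phase and the conductor-like model of acetonitrile; with its sign, as the ethyl member's barrier less the formyl member's, the gap reads +1.2 kcal/mol and then -0.1 kcal/mol: a move of 1.3 kcal/mol.

With 522 pairs of 364 reactions of this class counted, a single barrier moves by a median of 2.9 kcal/mol, the gap of a pair by a median of 0.6 kcal/mol, signs left aside; eight of ten gaps keep within 1.2 kcal/mol; where the gap is called in the gas phase, in 284 pairs, the order holds in the conductor-like model of acetonitrile in 235, turns in 1 and is too close to call in 48; this pair is among those counted.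

For a further pair of this class, carry the gap over from the gas phase to the conductor-like model of acetonitrile unchanged and allow 1.2 kcal/mol, which covers eight cases of ten; a barrier by itself moves by 2.9 kcal/mol in the median, at least twice as far as a gap (0.6 kcal/mol); these numbers leave aside how near the continuum model comes to the truth.

The gap of this pair moves by 1.3 kcal/mol, which lies beyond the 1.2 kcal/mol of eight in ten; and the order that is called in the gas phase cannot be called in the conductor-like model of acetonitrile.

How often such an estimate holds was counted on some computed cases of the class; for further cases it may hold less often.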